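What the forecaster could see was the drawing of the step, `Cl[C:2]([CH:1]=[CH2:8])=[CH2:6].CSC1=CC(=O)[CH:7]=[CH:4]C1=O>>CSC1=CC(=O)[C@H:7]2[CH2:6][C:2](Cl)=[CH:1][CH2:8][C@H:4]2C1=O`, along with the bonds that change, the level and the medium. It saw no energy, no length and no charge from the calculation.

What stands in the drawing? As drawn, from left to right, this step is a Diels-Alder reaction. Partner A is `[CH2:8]=[CH:1][C:2](=[CH2:6])Cl`, which bears C1, C2, C6 and C8, and partner B is `CSC1=CC(=O)[CH:7]=[CH:4]C1=O`, which bears C4 and C7. Chlorine sits on C2, C6 and C8 are the two ends of the four-carbon chain, and C4 and C7 are the two hydrogen-bearing carbons of the ring double bond that carries no substituent. Each of them stands next to a carbonyl carbon. Two bonds form, C8-C4 and C6-C7, and they close a ring of six atoms. C1-C2 rises to a double bond, while C8-C1, C2-C6 and C4-C7 each drops to a single bond.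

How high should the barrier be? The forecaster reasoned that the double bond between C4 and C7 would be strongly electron-poor, with a carbonyl group on either side. It expected the chlorinated diene to act as the electron donor and the ring to act as the acceptor. The forecaster thought the gap between the interacting orbitals would be modest, and it expected a low enthalpic barrier for that reason. It also expected the entropy penalty of bringing two molecules together to add to the barrier in free energy.

Which new bond should be the shorter at the saddle point? The forecaster reasoned that chlorine would enlarge the orbital coefficient on the adjacent terminal carbon C6. It expected C6 to be the more nucleophilic end. The forecaster judged that C4 and C7 would differ only slightly, and it expected the polarization of the diene to outweigh that difference. C6-C7 should then be the shorter bond and C8-C4 the longer one.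

Where should the saddle point sit on the path? The forecaster reasoned that the reaction would be strongly exothermic and the forming bonds still long, so the transition state should come early.

How does the path run? The path runs in one stage. Here the level is ωB97M-V/def2-TZVP//B3LYP-D3(BJ)/def2-SVP in the gas phase, energies are told in free energy (low modes after Grimme, 1 atm) and a barrier is measured from the separated molecules, save where something else is named. This step's numbers are for its exo transition state. For the frontier orbitals, the gap from the HOMO of partner B to the LUMO of partner A at B3LYP-D3(BJ)/def2-SVP, 5.4 eV, is larger than the gap from the HOMO of partner A to the LUMO of partner B at B3LYP-D3(BJ)/def2-SVP, 3.2 eV.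

What does the climb cost? The 19.7 kcal/mol of electronic energy to distort partner A, the 9.0 kcal/mol of electronic energy to distort partner B and the electronic interaction energy of -19.1 kcal/mol between them add up to the barrier of 9.6 kcal/mol in electronic energy above the separated molecules at B3LYP-D3(BJ)/def2-SVP in the gas phase. In the calculation, the step has a 31.6 kcal/mol barrier above the separated molecules, in free energy (low modes after Grimme, 1 atm) at ωB97M-V/def2-TZVP//B3LYP-D3(BJ)/def2-SVP in the gas phase. The blind forecast of 24.0 kcal/mol for the barrier in free energy (low modes after Grimme, 1 atm) above the separated molecules at ωB97M-V/def2-TZVP//B3LYP-D3(BJ)/def2-SVP in the gas phase turned out 7.6 kcal/mol too low. Between the two ends of the step lies a -26.3 kcal/mol reaction energy between the separate, relaxed molecules of the two sides, in free energy (low modes after Grimme, 1 atm) at ωB97M-V/def2-TZVP//B3LYP-D3(BJ)/def2-SVP in the gas phase.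

Where do the new bonds stand at the saddle point? The optimised structure has C8-C4 at 2.33 Å at the transition state. The forecast of 2.40 Å for C8-C4 turned out 0.07 Å too long, which counts as a hit. The same structure has C6-C7 at 2.18 Å. The forecast of 2.15 Å for C6-C7 turned out 0.03 Å too short, which counts as a hit. For scale, the path ends with C8-C4 at 1.54 Å at the product end of the path and C6-C7 at 1.53 Å.

Has charge moved between the partners by then? Charges are IAO charges and bond orders are Wiberg bond orders in the IAO basis, at B3LYP-D3(BJ)/def2-SVP. Partner A has given up 0.15 e of charge at the transition state, and partner B has taken up 0.15 e of charge at the transition state.

How far have the changing bonds come? The forming bonds carry a bond order of 0.30 for C8-C4 at the transition state and a bond order of 0.38 for C6-C7. Within partner A, the saddle point shows a bond order of 1.33 for C1-C2, a bond order of 1.54 for C8-C1 and a bond order of 1.45 for C2-C6. Partner B has a bond order of 1.42 for C4-C7. C8-C4 has covered 31% of the way to its product bond order, and C6-C7 has covered 38% of the way to its product bond order. On average the two forming bonds stand at 35% of their change in bond order. The calculation also assigns a synchronicity of 0.89 at the transition state. The blind forecast that the transition state would be early holds: the saddle point is early.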